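`O=[C:2]1[CH:9]=[C:5](c2ccccc2)[C@@H:4]1C(F)(F)F`

The question is what the group on C4 does to the barrier when the four-membered ring of `O=[C:2]1[CH:9]=[C:5](c2ccccc2)[C@@H:4]1C(F)(F)F` or `CC[C@H:4]1[C:2](=O)[CH:9]=[C:5]1c1ccccc1` opens to a ketene. In both reactants C2 is the carbonyl carbon of the ring, C5 carries the phenyl group and a double bond to C9, and C4 carries one hydrogen and the group that varies: trifluoromethyl in one member, ethyl in the other. The reaction of the trifluoromethyl member is `O=[C:2]1[CH:9]=[C:5](c2ccccc2)[C@@H:4]1C(F)(F)F>>O=[C:2]=[CH:9]/[C:5](c1ccccc1)=[CH:4]\C(F)(F)F`. C2-C4 breaks, C2-C9 rises to a double bond, C5-C4 rises to a double bond, and C9-C5 drops to a single bond. So the varied group stands on C4, an atom that loses a bond.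

The forecaster reasoned that electron density would flow from the breaking bond into the carbonyl and that C4 would take on partial positive character. It argued that an ethyl group on C4 would ease the opening by donating toward that charge. The forecaster thought that the trifluoromethyl group would pull density out of C4 and out of the bond that has to break. The forecaster expected the ethyl member to open with the lower barrier, and it guessed a gap between the two.

Unless something else is named, an energy here is an electronic energy at ωB97M-V/def2-TZVP on geometries from B3LYP-D3(BJ)/def2-SVP in the gas phase, and a barrier is counted from the reactant at its lowest located minimum. The blind forecast that the ethyl member would have the lower barrier does not hold: the barrier in electronic energy above the reactant at its lowest located minimum at ωB97M-V/def2-TZVP//B3LYP-D3(BJ)/def2-SVP in the gas phase for the ethyl member, 31.3 kcal/mol, is higher than that for the trifluoromethyl member, 27.1 kcal/mol. As for the size of the gap, the blind forecast of 3.5 kcal/mol for the gap by which the ethyl member would lie below the other, both barriers taken in electronic energy above the reactant at its lowest located minimum at ωB97M-V/def2-TZVP//B3LYP-D3(BJ)/def2-SVP in the gas phase, came out 7.7 kcal/mol too large. In the calculation, the barrier in electronic energy above the reactant at its lowest located minimum at ωB97M-V/def2-TZVP//B3LYP-D3(BJ)/def2-SVP in the gas phase of the ethyl member lies 4.2 kcal/mol above that of the trifluoromethyl member. Beside that, the barrier in electronic energy above the reactant at its lowest located minimum at B3LYP-D3(BJ)/def2-SVP in the gas phase for the trifluoromethyl member, 25.3 kcal/mol, is lower than that for the ethyl member, 28.5 kcal/mol.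

The group sits on C4, one end of the breaking bond. The distance to ask about at each saddle point is C2-C4. In the optimised structures, C2-C4 at the transition state of the trifluoromethyl member, 2.21 Å, is longer than that bond at the transition state of the ethyl member, 2.12 Å.

How far along the path does each saddle point stand? The bond orders are of Wiberg's kind, in the IAO basis, at B3LYP-D3(BJ)/def2-SVP. The transition state of the trifluoromethyl member is late, and the transition state of the ethyl member is central.

Each member's step ends at its open-chain ketene, `O=C=C/C(=C\C(F)(F)F)c1ccccc1` and `CC/C=C(\C=C=O)c1ccccc1`. The reaction energy in electronic energy between the separate, relaxed molecules of the two sides at ωB97M-V/def2-TZVP//B3LYP-D3(BJ)/def2-SVP in the gas phase for the ethyl member, 3.1 kcal/mol, is higher than that for the trifluoromethyl member, 1.0 kcal/mol.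

Does the barrier go along with the C2-C4 distance at the transition state here?

In this pair the lower barrier in electronic energy above the reactant at its lowest located minimum at ωB97M-V/def2-TZVP//B3LYP-D3(BJ)/def2-SVP in the gas phase goes with the longer C2-C4 distance at the transition state.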